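`C[C:7]([CH:2]=[CH2:8])=[CH2:4].N#C[C:5]#[CH:9]>>C[C:7]1=[CH:2][CH2:8][CH:9]=[C:5](C#N)[CH2:4]1`

`C[Si](C)(C)[C:7]([CH:2]=[CH2:8])=[CH2:4].N#C[C:5]#[CH:9]>>C[Si](C)(C)[C:7]1=[CH:2][CH2:8][CH:9]=[C:5](C#N)[CH2:4]1`

The two reactions drawn here belong to one class: read from left to right, each is a Diels-Alder reaction with an alkyne as the dienophile.

In the methyl member and the trimethylsilyl member alike, the dienophile is one and the same molecule, a terminal alkyne in which C5 carries the cyano group and C9 carries a hydrogen. Its partner in each case is a diene with the four-carbon chain C4, C7, C2, C8, drawn with double bonds at C7-C4 and C8-C2 and with methylene ends at C4 and C8. Two bonds form, C8-C9 and C4-C5, and no bond breaks outright. C7-C4 drops to a single bond, C8-C2 drops to a single bond, C2-C7 rises to a double bond, and the triple bond C9-C5 becomes a double bond. The one group that differs stands on C7: a methyl group in the methyl member, a trimethylsilyl group in the trimethylsilyl member. C7 is an inner carbon of the diene; it forms no new bond to the alkyne, and it is bonded directly to C4, where a new bond forms. Each product is a ring of six carbon atoms, C7, C2, C8, C9, C5 and C4, with double bonds at C2-C7 and C9-C5, methylene groups at C8 and C4, the cyano group on C5 and the varied group on C7.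

One set of geometries, from the gas phase, serves both media; the zero of both barriers is the separated molecules; electronic energy and the level B3LYP-D3(BJ)/def2-SVP apply to every barrier here; which barrier is the lower is said only for gaps over 1.0 kcal/mol. For the methyl member the barrier in the gas phase is 13.8 kcal/mol, for the trimethylsilyl member it is 11.5 kcal/mol; the gap is 2.3 kcal/mol, and the lower barrier is the trimethylsilyl member's. The methyl member comes to a barrier of 13.5 kcal/mol in a conductor-like polarizable continuum model of toluene, the trimethylsilyl member to one of 11.3 kcal/mol; the gap is 2.2 kcal/mol, and the lower barrier is the trimethylsilyl member's. Set against the gas phase, the conductor-like model of toluene moves the methyl member's barrier by -0.3 kcal/mol and the trimethylsilyl member's by -0.2 kcal/mol; the gap, the trimethylsilyl member's barrier less the methyl member's, goes from -2.3 kcal/mol to -2.2 kcal/mol: a move of 0.1 kcal/mol. Taking the counted pairs of the class together, 210 pairs of 233 reactions, a single barrier moves by a median of 0.3 kcal/mol, the gap of a pair by a median of 0.2 kcal/mol, signs left aside; eight of ten gaps stay within 0.5 kcal/mol; of the 135 pairs with a called gap in the gas phase the order is the same in the conductor-like model of toluene for 126, the other way round for none and too close to call for 9; this pair is one of those counted. When a further pair of the class is taken up, the estimate of the gap in the conductor-like model of toluene is the gap in the gas phase, to within 0.5 kcal/mol in eight cases of ten; the barriers themselves move somewhat further: 0.3 kcal/mol in the median against 0.2 kcal/mol, less than twice as far; these numbers leave aside how near the continuum model comes to the truth. Here the gap moves by 0.1 kcal/mol, which is within the allowance of 0.5 kcal/mol; the trimethylsilyl member has the lower barrier in the gas phase and in the conductor-like model of toluene alike: the order holds.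

How often such an estimate holds was counted on some computed cases of the class; for further cases it may hold less often.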